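Let us begin with what all four paths share. On the board we have the dipole `COC(=O)C[N+:1](=[CH2:3])[O-:7]` and the alkene `C1CC1[CH:2]=[CH2:9]`. The dipole carries C3, N1 and O7 in a row, and the ester group hangs on N1 through a methylene. The alkene has C2, which bears the cyclopropyl group, and the methylene end C9. On every path C3 and O7 each take one alkene carbon, two bonds form, C3-N1 drops to a single bond, C2-C9 drops to a single bond, and the reacting atoms form a ring of five atoms.

Where do the paths part? There are two ways to pair the ends. In one, C3 bonds to the substituted carbon: `COC(=O)C[N+:1](=[CH2:3])[O-:7].C1CC1[CH:2]=[CH2:9]>>COC(=O)C[N:1]1[CH2:3][C@H:2](C2CC2)[CH2:9][O:7]1`. Here C3-C2 forms and O7-C9 forms, and the product is `COC(=O)C[N:1]1[CH2:3][C@H:2](C2CC2)[CH2:9][O:7]1`. We call this pairing substituted carbon at carbon. In the other, O7 bonds to the substituted carbon: `COC(=O)C[N+:1](=[CH2:3])[O-:7].C1CC1[CH:2]=[CH2:9]>>COC(=O)C[N:1]1[CH2:3][CH2:9][C@@H:2](C2CC2)[O:7]1`. Here C3-C9 forms and O7-C2 forms, and the product is `COC(=O)CN1CC[C@@H](C2CC2)O1`. We call this one substituted carbon at oxygen. Each pairing then goes by two names, endo and exo, with the same bonds under both names, and that gives us four paths.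

The questions on the board are these. How long are the new bonds at each saddle point, how far have they come, and which barrier belongs to which path? For how far a bond has come we use one convention: bond orders are Wiberg bond orders in the IAO basis, at B3LYP-D3(BJ)/def2-SVP.

We begin on the carbon side, at the endo saddle point, where the optimised structure has C3-C2 at 2.14 Å and O7-C9 at 2.14 Å at the transition state of the endo substituted carbon at carbon path. How far have these two come? C3-C2 has covered 42% of the way to its product bond order, and O7-C9 has covered 37% of the way to its product bond order.

Now we cross to the oxygen side of the fork. Its exo saddle point has C3-C9 at 2.15 Å and O7-C2 at 2.23 Å at the transition state of the exo substituted carbon at oxygen path. On bond order, C3-C9 has covered 41% of the way to its product bond order, and O7-C2 has covered 31% of the way to its product bond order.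

The endo name on that same side is our third stop, and the calculation has C3-C9 at 2.13 Å and O7-C2 at 2.23 Å at the transition state of the endo substituted carbon at oxygen path. Again we ask about progress: C3-C9 has covered 42% of the way to its product bond order, and O7-C2 has covered 31% of the way to its product bond order.

Back on the carbon side, the exo saddle point completes the set, with C3-C2 at 2.17 Å and O7-C9 at 2.12 Å at the transition state of the exo substituted carbon at carbon path. Its bond orders tell us that C3-C2 has covered 41% of the way to its product bond order, and O7-C9 has covered 37% of the way to its product bond order.

Now the heights of the four saddle points. The setting, unless another is named: electronic energy, ωB97M-V/def2-TZVP//B3LYP-D3(BJ)/def2-SVP, the gas phase, with a barrier measured from the separated molecules. Which barrier belongs to which name? In rising order of the barrier in electronic energy above the separated molecules at ωB97M-V/def2-TZVP//B3LYP-D3(BJ)/def2-SVP in the gas phase: the exo substituted carbon at oxygen path, 10.9 kcal/mol; the endo substituted carbon at oxygen path, 12.1 kcal/mol; the exo substituted carbon at carbon path, 13.4 kcal/mol, and the endo substituted carbon at carbon path, 13.8 kcal/mol, about the same. Across the four we have a range of 2.9 kcal/mol between the lowest and the highest value of the barrier in electronic energy above the separated molecules at ωB97M-V/def2-TZVP//B3LYP-D3(BJ)/def2-SVP in the gas phase in the series.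

On the endo and exo question at oxygen, the exo substituted carbon at oxygen path is favoured over the endo substituted carbon at oxygen path, of the paths computed. Between those two, the barrier in electronic energy above the separated molecules at ωB97M-V/def2-TZVP//B3LYP-D3(BJ)/def2-SVP in the gas phase of the exo substituted carbon at oxygen path lies 1.2 kcal/mol below that of the endo substituted carbon at oxygen path. Across the fork, between the two exo names, the barrier in electronic energy above the separated molecules at ωB97M-V/def2-TZVP//B3LYP-D3(BJ)/def2-SVP in the gas phase of the exo substituted carbon at oxygen path lies 2.5 kcal/mol below that of the exo substituted carbon at carbon path.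

And where do the four saddle points stand along their paths? The transition state is early in all four paths.

Now the reaction energies. In rising order of the reaction energy in electronic energy between the separate, relaxed molecules of the two sides at ωB97M-V/def2-TZVP//B3LYP-D3(BJ)/def2-SVP in the gas phase: the endo substituted carbon at oxygen path, -38.1 kcal/mol, and the exo substituted carbon at oxygen path, -37.5 kcal/mol, about the same; the exo substituted carbon at carbon path, -34.9 kcal/mol, and the endo substituted carbon at carbon path, -34.5 kcal/mol, about the same. Does the reaction energy go along with the barrier here?

Among the four paths, in every pair that differs in both, the lower barrier in electronic energy above the separated molecules at ωB97M-V/def2-TZVP//B3LYP-D3(BJ)/def2-SVP in the gas phase goes with the lower reaction energy between the separate, relaxed molecules of the two sides; in one further pair the barrier differs though the reaction energy does not.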